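I start with the bonds in `C[C:1]#[N+:4][CH2-:2].C[N:8]=[CH2:5]>>C[C:1]1=[N:4][CH2:2][N:8](C)[CH2:5]1`. C1-C5 has to form, a new bond from the carbon that carries the methyl group to the methylene end of the imine. C2-N8 has to form as well, joining the methylene end of the ylide to the nitrogen that carries the other methyl group. C5-N8 drops to a single bond, and C1-N4 drops from a triple to a double bond. No bond is drawn as breaking outright. The product `CC1=NCN(C)C1` has a five-membered ring with two nitrogens in it. The step drawn here, read from left to right, is a 1,3-dipolar cycloaddition of a nitrile ylide to an imine.

Now I pin down the structures. The saddle point and the minima on both sides were optimised at B3LYP-D3(BJ)/def2-SVP, in gas phase. Every other level I take up is a single point on those geometries. How high is the saddle point at the geometry's own level? What does each other level give, and how large is each shift? Barriers are counted from the separated molecules; unless something else is named they are given in electronic energy, in the gas phase, at B3LYP-D3(BJ)/def2-SVP. The calculation finds a barrier in electronic energy above the separated molecules at B3LYP-D3(BJ)/def2-SVP in the gas phase that comes to 2.8 kcal/mol. For the whole step I have a reaction energy of -64.6 kcal/mol in electronic energy between the separate, relaxed molecules of the two sides at B3LYP-D3(BJ)/def2-SVP in the gas phase.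

I take the dispersion term away next and keep the basis set. What stands in place of that barrier? The answer is a barrier in electronic energy above the separated molecules at B3LYP/def2-SVP//B3LYP-D3(BJ)/def2-SVP in the gas phase that comes to 8.6 kcal/mol. The whole step now shows a reaction energy of -59.0 kcal/mol in electronic energy between the separate, relaxed molecules of the two sides at B3LYP/def2-SVP//B3LYP-D3(BJ)/def2-SVP in the gas phase. At B3LYP-D3(BJ)/def2-SVP, in electronic energy, the D3(BJ) dispersion term lowers the barrier, counted from the separated molecules, by 5.8 kcal/mol.

Now I change the functional and take two basis sets in turn. The first of the two yields a barrier in electronic energy above the separated molecules at M06-2X/6-31G(d)//B3LYP-D3(BJ)/def2-SVP in the gas phase that comes to 3.0 kcal/mol. For the whole step this single point has a reaction energy of -73.3 kcal/mol in electronic energy between the separate, relaxed molecules of the two sides at M06-2X/6-31G(d)//B3LYP-D3(BJ)/def2-SVP in the gas phase. Going from B3LYP-D3(BJ)/def2-SVP to M06-2X/6-31G(d)//B3LYP-D3(BJ)/def2-SVP, in electronic energy in the gas phase, moves the barrier, counted from the separated molecules, by 0.2 kcal/mol, which counts as about the same.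

On to the second basis set. Here I read a barrier in electronic energy above the separated molecules at M06-2X/6-311+G(d,p)//B3LYP-D3(BJ)/def2-SVP in the gas phase that comes to 4.5 kcal/mol. Beside it stands a reaction energy of -69.0 kcal/mol in electronic energy between the separate, relaxed molecules of the two sides at M06-2X/6-311+G(d,p)//B3LYP-D3(BJ)/def2-SVP in the gas phase. Going from B3LYP-D3(BJ)/def2-SVP to M06-2X/6-311+G(d,p)//B3LYP-D3(BJ)/def2-SVP, in electronic energy in the gas phase, raises the barrier, counted from the separated molecules, by 1.7 kcal/mol.

Two further functionals remain, and I take them one at a time. The first brings a barrier in electronic energy above the separated molecules at PBE0-D3(BJ)/def2-TZVP//B3LYP-D3(BJ)/def2-SVP in the gas phase that comes to 2.7 kcal/mol. Its companion for the whole step is a reaction energy of -71.2 kcal/mol in electronic energy between the separate, relaxed molecules of the two sides at PBE0-D3(BJ)/def2-TZVP//B3LYP-D3(BJ)/def2-SVP in the gas phase. Going from B3LYP-D3(BJ)/def2-SVP to PBE0-D3(BJ)/def2-TZVP//B3LYP-D3(BJ)/def2-SVP, in electronic energy in the gas phase, moves the barrier, counted from the separated molecules, by 0.1 kcal/mol, which counts as about the same.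

The last single point comes next. It delivers a barrier in electronic energy above the separated molecules at ωB97X-D/def2-TZVP//B3LYP-D3(BJ)/def2-SVP in the gas phase that comes to 6.3 kcal/mol. The whole step stands at a reaction energy of -68.7 kcal/mol in electronic energy between the separate, relaxed molecules of the two sides at ωB97X-D/def2-TZVP//B3LYP-D3(BJ)/def2-SVP in the gas phase. Going from B3LYP-D3(BJ)/def2-SVP to ωB97X-D/def2-TZVP//B3LYP-D3(BJ)/def2-SVP, in electronic energy in the gas phase, raises the barrier, counted from the separated molecules, by 3.5 kcal/mol.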